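What barrier do two kinds of calculation give for this step, where does the gap between them stand among the steps of its class, and what allowance carries over to a next step? Acetamide `C[C:9]([NH2:2])=O` has a methyl group and a carbonyl oxygen on C9, and C9 also holds the amino nitrogen N2, which bears two hydrogens. The imine `C/[CH:5]=[N:4]\C` has a methyl group on N4, and a methyl group and one hydrogen on C5, with N4 and C5 joined by the double bond. The reaction as drawn is `C[C:9](=O)[NH2:2].C/[N:4]=[CH:5]\C>>C[N:4]([CH:5](C)[C:9](C)=O)[NH2:2]`. The steps of one class all share one pattern of changing bonds between the same elements; in this step a carbon-carbon bond forms, a nitrogen-nitrogen bond forms, a carbon-nitrogen bond breaks and a carbon-nitrogen double bond becomes a single bond; the members are steps that start from two molecules, taken from a public data set and computed anew. For the class it counts which bonds change and which of them share an atom, nothing else in the molecules; no member has more than 10 non-hydrogen atoms. The amide offers C9 and N2 as its reacting atoms, and the imine offers N4 and C5. C9-N2 breaks, which takes the amino group off the carbonyl carbon. C5-C9 forms between the carbonyl carbon and the imine carbon. N4-N2 forms between the two nitrogens. C5-N4 drops to a single bond. At the saddle point C5, C9, N2 and N4 make a ring of four atoms. In the product `C[C:9](=O)[CH:5](C)[N:4](C)[NH2:2]`, C5 now bears N4, C9, a methyl group and one hydrogen, N4 bears the amino group as a hydrazine nitrogen, and C9 is a ketone carbon. The geometries come from B3LYP-D3(BJ)/def2-SVP; the barriers, electronic energies in the gas phase, count from the separated molecules. This step's barrier is 73.7 kcal/mol at B3LYP-D3(BJ)/def2-SVP and 79.7 kcal/mol at ωB97M-V/def2-TZVP: it moves by +6.0 kcal/mol. Over 44 steps of the class, computed alike, that change has a median of +6.7 kcal/mol; its middle eight tenths run from +4.8 kcal/mol to +9.7 kcal/mol: this step lies inside that span. What carries over to a next step computed alike is the barrier at B3LYP-D3(BJ)/def2-SVP plus the class's median, with an allowance of 3.0 kcal/mol, as an estimate of the barrier at ωB97M-V/def2-TZVP: eight of ten or more of the counted steps lay inside. With nothing added this step's barriers at B3LYP-D3(BJ)/def2-SVP and at ωB97M-V/def2-TZVP lie 6.0 kcal/mol apart; the class's median added gives a sum of 80.4 kcal/mol, 0.7 kcal/mol away: within the allowance. This step is one of the 44 steps counted.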